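The bonds to make in `CC(=O)[N-:8][N+:9](C)=[CH2:6].C=CC[CH:4]=[CH2:1]>>C=CC[C@H:4]1[N:8](C(C)=O)[N:9](C)[CH2:6][CH2:1]1` are C6-C1 and N8-C4. As drawn, from left to right, this step is a 1,3-dipolar cycloaddition of an azomethine imine to an alkene. On the dipole side, the chain runs from N8 through N9 to C6. N8 bears the formal negative charge and an acetyl group. N9 bears the formal positive charge and a methyl group, and it is double-bonded to C6, a methylene end. On the alkene side, the molecule is a chain of five carbons with a double bond at each end. One of those double bonds reacts: C1 is its methylene end, and C4 carries the allyl group and one hydrogen. C6-N9 drops to a single bond, and C1-C4 drops to a single bond. The product holds a new five-membered ring of C4, N8, N9, C6 and C1, with the two nitrogens side by side and neither carrying a formal charge. C6 and C1 are now ring methylene groups, and C4 is a stereocentre as drawn. Gas phase, electronic energies, barriers from the separated molecules; the geometries come from B3LYP-D3(BJ)/def2-SVP. This step's barrier is 14.3 kcal/mol at B3LYP/def2-SVP and 5.4 kcal/mol at B3LYP-D3(BJ)/def2-SVP: it moves by -8.9 kcal/mol. Its class, 97 steps computed alike, has a median of -9.5 kcal/mol for that change, with eight of ten from -10.3 kcal/mol to -8.2 kcal/mol: this step lies inside that span. The barrier at B3LYP-D3(BJ)/def2-SVP of a next step computed alike is estimated by its barrier at B3LYP/def2-SVP with the class's median added, give or take 1.3 kcal/mol: in the class itself that held for eight of ten or more of the steps. Left as it stands, this step's 14.3 kcal/mol at B3LYP/def2-SVP lies 8.9 kcal/mol from its barrier at B3LYP-D3(BJ)/def2-SVP; adding the median gives 4.8 kcal/mol and leaves 0.6 kcal/mol: within the allowance. The 97 steps counted include this step.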